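Let us put the reactant on the board and read what sits where: `C/C=[C:1](N)\[C:7]([OH:5])=[C:8](/N)O`. It is a chain of two carbon-carbon double bonds joined through C7-C1. C1 bears an amino group and is doubly bonded to a carbon that holds a methyl group and a hydrogen. C7 bears the hydroxyl group whose oxygen is O5. C8 holds an amino group and a hydroxyl group side by side. In the second labelling, `C/[CH:4]=[C:1](N)\[C:7](O)=[C:8](/N)O`, the methyl-bearing carbon is called C4, and the other labels keep their places.

From this one molecule we have two channels. In channel 1, `C/C=[C:1](N)\[C:7]([OH:5])=[C:8](/N)O>>[H]/[O+:5]=[C-:7]\[C:8](N)(O)/[C:1](N)=C\C`, C8-C1 forms and C7-C1 breaks. In the drawn product C8 has four single bonds, and C7 carries a formal negative charge next to a formally positive O5. In channel 2, `C/[CH:4]=[C:1](N)\[C:7](O)=[C:8](/N)O>>C[C@@H:4]1[C@:8](N)(O)[C:7](O)=[C:1]1N`, C8-C4 forms. The product is a ring of four carbons, in which C8 has again four single bonds and the one double bond left lies between C7 and C1. This product is drawn with no formal charges.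

What would one say with only these drawings in hand? The forecaster reasoned that a shift as in channel 1 should need a receiving carbon poor in electrons, and it thought that C8 with its two heteroatom groups would offer little pull. The forecaster argued that the saddle point of channel 1 would have to build up the separation of charge drawn in the product, and it judged that such a separation should be costly in the gas phase. For channel 2 the forecaster expected that closing the small ring and twisting the chain ends would demand a price, but it reasoned that the bonding would stay neutral. The forecaster expected that channel 2 would win, with a clear gap between the two.

Before any energy goes on the board we fix our convention: barriers are counted from the reactant as the data set optimised it on its own; unless something else is named they are given in electronic energy, in the gas phase, at B3LYP-D3/TZVP. The energies are the RGD1 data set's own, at B3LYP-D3/TZVP; the set assigned each saddle point to its reaction with a trained classifier and reports no path followed from any of them at a DFT level; bond orders and charges are ours, at B3LYP-D3(BJ)/def2-SVP on the data set's geometries. On which barrier stands where, the blind forecast that channel 2 would have the lower barrier holds: the barrier in electronic energy at B3LYP-D3/TZVP in the gas phase (above the reactant as the data set optimised it on its own) on channel 1, 63.7 kcal/mol, is higher than that on channel 2, 37.4 kcal/mol.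

Now we look at each saddle point in turn, and for that we note that the charges are IAO charges and the bond orders are of Wiberg's kind, in the IAO basis, at B3LYP-D3(BJ)/def2-SVP on the data set's geometries. In channel 1 the atoms C1, C7 and C8 form a ring of three, with O5 outside it. The optimised geometry has C8-C1 at 1.76 Å and C7-C1 at 1.89 Å at the transition state of channel 1. On how these two bonds compare in their change: C8-C1 and C7-C1 are about equally far along at the transition state of channel 1. As for the place of this saddle point between the two sides, the transition state of channel 1 is late. The product side gives a reaction energy on channel 1 of 49.9 kcal/mol in electronic energy at B3LYP-D3/TZVP in the gas phase (between the molecules of the two sides, each as the data set optimised it on its own).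

In channel 2 the reacting atoms C4, C1, C7 and C8 form a ring of four. Here we find a C8-C4 distance of 2.28 Å at the transition state of channel 2, and the transition state of channel 2 is central. The calculation puts beside this a reaction energy on channel 2 of 8.7 kcal/mol in electronic energy at B3LYP-D3/TZVP in the gas phase (between the molecules of the two sides, each as the data set optimised it on its own).

With both saddle points drawn side by side, the verdict can go on the board: channel 2 has the lower barrier of the two channels told here. For the size of the separation, the barrier in electronic energy at B3LYP-D3/TZVP in the gas phase (above the reactant as the data set optimised it on its own) of channel 2 lies 26.3 kcal/mol below that of channel 1. The blind forecast of 15.0 kcal/mol for the gap by which channel 2 would lie below the other, both barriers taken in electronic energy at B3LYP-D3/TZVP in the gas phase (above the reactant as the data set optimised it on its own), came out 11.3 kcal/mol too small.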